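`C/[N+:6]([CH2-:4])=[CH:5]/C#N.C[C:3]#[C:8]Br`

A methyl group sits on N6 and a cyano group on C5 of `C/[N+:6]([CH2-:4])=[CH:5]/C#N`, and C4 carries two hydrogens. A methyl group sits on C3 and a bromine atom on C8 of `C[C:3]#[C:8]Br`. The right side of the step is `C[N:6]1[CH2:4][C:3](C)=[C:8](Br)[C@H:5]1C#N`.

The step drawn here, read from left to right, is a 1,3-dipolar cycloaddition of an azomethine ylide to an alkyne.

What are the two molecules on the left? In the first, a chain of C4, N6 and C5 carries a formal negative charge on C4, a formal positive charge on N6 and a double bond from the nitrogen to C5. The second is an open chain whose C3 and C8 share a triple bond.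

What is the molecule on the right? It is one neutral molecule with a five-membered ring, running N6, C4, C3, C8, C5 and back to N6.

Which bonds are new, and which are gone? Two bonds form: C5-C8 and C4-C3. None breaks as drawn. The triple bond C8-C3 stands as a double bond in the ring, and the nitrogen's double bond to C5 stands as a single bond.

What sits at the reacting atoms on the product side? C4 is a ring methylene between N6 and C3. C8 holds its bromine on the ring double bond. C5 bears hydrogen, the cyano group, N6 and C8, four different partners, and is a stereocentre with one configuration as drawn.

The geometries come from B3LYP-D3(BJ)/def2-SVP and stay the same at both levels; a reaction energy is the difference between the separate, relaxed molecules of the two sides; all energies are electronic energies in the gas phase.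

This step's reaction energy reads -77.4 kcal/mol at B3LYP-D3(BJ)/def2-SVP and -81.8 kcal/mol at ωB97M-V/def2-TZVP: a shift of -4.4 kcal/mol.

For this class (482 counted steps), the shift has its median at -3.8 kcal/mol; -5.5 kcal/mol to -1.4 kcal/mol holds eight of ten; among those counted, this step lies inside that span.

On a further step of the class, take 3.8 kcal/mol off its reaction energy at B3LYP-D3(BJ)/def2-SVP to estimate the one at ωB97M-V/def2-TZVP, allowing 2.4 kcal/mol, that span's farthest reach from its median; the margin tells how well the one level can stand in for the other in this class, not how accurate either is.

For this step the rule yields -77.4 kcal/mol less 3.8 kcal/mol, that is -81.2 kcal/mol, against -81.8 kcal/mol at ωB97M-V/def2-TZVP; the difference, 0.6 kcal/mol, is inside the margin.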